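Four bonds to account for in `N#CC[S:8](=O)CC#N.C1CC1[C:9](=[O:1])[O:3][OH:7]>>N#CC[S:8](=O)(CC#N)=[O:7].C1CC1[C:9]([OH:1])=[O:3]`: S8-O7 forms, H7-O1 forms, O7-H7 breaks, O7-O3 breaks. I read the left side first. S8 carries one oxygen and two methylene arms, each ending in a cyano group. The other molecule carries a three-membered carbon ring. That ring is joined to C9. C9 is double-bonded to O1 and single-bonded to O3. O3 is joined to O7, and O7 holds H7. Now the right side. O7 stands on S8 beside the first oxygen. The former H7 stands on O1. O3 is left with C9 alone, so O3-C9 rises to a double bond and C9-O1 drops to a single bond. One oxygen atom has gone over to sulfur, and one hydrogen has changed its oxygen within the acid.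

As drawn, from left to right, this step is an oxidation of a sulfoxide to a sulfone by a peracid. The barrier is computed for the neutral sulfoxide and the neutral peracid in the gas phase, so it gives no rate, and this step alone does not show how a sulfoxide compares with its sulfide.

Now my questions. How high is the saddle point of this step? Is that one number or several? Where does each kind of energy place it? I commit to one starting number, then add one term at a time.

I fix the terms: unless something else is named, an energy here is an electronic energy at ωB97M-V/def2-TZVP on geometries from B3LYP-D3(BJ)/def2-SVP in the gas phase and a barrier is counted from the separated molecules. On that footing the step has a barrier that comes to 23.6 kcal/mol above the separated molecules, in electronic energy at ωB97M-V/def2-TZVP//B3LYP-D3(BJ)/def2-SVP in the gas phase. That is my first entry, the bare electronic energy.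

Next I add the zero-point term. The step now shows a barrier that comes to 23.1 kcal/mol above the separated molecules, in electronic energy with zero-point energy at ωB97M-V/def2-TZVP//B3LYP-D3(BJ)/def2-SVP in the gas phase. I check the shift as well. At B3LYP-D3(BJ)/def2-SVP in the gas phase, electronic energy with zero-point energy in place of electronic energy moves the barrier, counted from the separated molecules, by 0.5 kcal/mol: the two values count as about the same.

Enthalpy is the next kind. The enthalpy of activation is the enthalpy difference between the saddle point and the separated molecules, where each enthalpy holds the electronic energy, the zero-point energy, the thermal energy and the pressure-volume term. The step stands at a barrier that comes to 23.1 kcal/mol above the separated molecules, in enthalpy at ωB97M-V/def2-TZVP//B3LYP-D3(BJ)/def2-SVP in the gas phase. At B3LYP-D3(BJ)/def2-SVP in the gas phase, enthalpy in place of electronic energy moves the barrier, counted from the separated molecules, by 0.5 kcal/mol: the two values count as about the same.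

Free energy comes now, first with every mode treated alike. I write down a barrier that comes to 34.8 kcal/mol above the separated molecules, in free energy (harmonic, 1 atm) at ωB97M-V/def2-TZVP//B3LYP-D3(BJ)/def2-SVP in the gas phase. At B3LYP-D3(BJ)/def2-SVP in the gas phase, free energy (harmonic, 1 atm) in place of electronic energy raises the barrier, counted from the separated molecules, by 11.2 kcal/mol.

Then the low modes get their own treatment. I arrive at a barrier that comes to 36.4 kcal/mol above the separated molecules, in free energy (low modes after Grimme, 1 atm) at ωB97M-V/def2-TZVP//B3LYP-D3(BJ)/def2-SVP in the gas phase. At B3LYP-D3(BJ)/def2-SVP in the gas phase, free energy (low modes after Grimme, 1 atm) in place of electronic energy raises the barrier, counted from the separated molecules, by 12.8 kcal/mol.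

The standard state is the last thing to go through. With the first treatment of the modes I get a barrier that comes to 32.9 kcal/mol above the separated molecules, in free energy (harmonic, 1 M) at ωB97M-V/def2-TZVP//B3LYP-D3(BJ)/def2-SVP in the gas phase. With the second I get a barrier that comes to 34.5 kcal/mol above the separated molecules, in free energy (low modes after Grimme, 1 M) at ωB97M-V/def2-TZVP//B3LYP-D3(BJ)/def2-SVP in the gas phase.

Where does the step lead? The step has a reaction energy that comes to -69.5 kcal/mol between the minima at the two ends of the path, in electronic energy at ωB97M-V/def2-TZVP//B3LYP-D3(BJ)/def2-SVP in the gas phase. It also has a reaction energy that comes to -54.9 kcal/mol between the minima at the two ends of the path, in electronic energy at B3LYP-D3(BJ)/def2-SVP in the gas phase.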